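Start with the drawing: `COC(=O)[c:9]1o[cH:1][cH:6][cH:8]1.Fc1cc(F)cc([CH:3]=[O:7])c1>>COC(=O)[C@:9]12O[C@H:1]([CH:6]=[CH:8]1)[O:7][C@@H:3]2c1cc(F)cc(F)c1`. C9 of the furan ring carries the ester group, C1 carries only hydrogen, and the ring oxygen links the two. C8 stands next to C9 and C6 next to C1. On the other partner, C3 is the aldehyde carbon, bonded to the difluorophenyl ring, and O7 is its oxygen.

As drawn, from left to right, this step is a hetero-Diels-Alder reaction of a diene with a heterodienophile.

C9-C3 forms and C1-O7 forms. The reacting atoms make a ring of six atoms at the transition state, on the endo path. C3-O7 drops to a single bond, C9-C8 and C6-C1 drop to single bonds, and C8-C6 rises to a double bond.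

How high should the climb be? The forecaster reasoned that the furan ring would have to give up its stabilization. It reasoned that the ester on C9 would pull electron density out of the diene. The forecaster thought the carbonyl partner would be electron-poor as well, with scant help from charge transfer. It concluded that the barrier would stand above that of a normal diene and alkene. The forecaster reasoned that the gain in sigma bonds would be largely cancelled by the lost furan stabilization, the lost aldehyde conjugation and the cost of the bicyclic framework. It expected the step to end slightly downhill.

Now the energies. What follows is electronic energy at ωB97M-V/def2-TZVP on geometries from B3LYP-D3(BJ)/def2-SVP in the gas phase, with each barrier counted from the separated molecules, wherever nothing else is named. For this saddle point the calculation arrives at a 23.5 kcal/mol barrier in electronic energy above the separated molecules at ωB97M-V/def2-TZVP//B3LYP-D3(BJ)/def2-SVP in the gas phase. The blind forecast of 27.0 kcal/mol for the barrier in electronic energy above the separated molecules at ωB97M-V/def2-TZVP//B3LYP-D3(BJ)/def2-SVP in the gas phase was 3.5 kcal/mol too high.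

Next, the kinds of energy, one at a time. Zero-point energy brings us to a 24.5 kcal/mol barrier in electronic energy with zero-point energy above the separated molecules at ωB97M-V/def2-TZVP//B3LYP-D3(BJ)/def2-SVP in the gas phase. The next entry is a 24.0 kcal/mol barrier in enthalpy above the separated molecules at ωB97M-V/def2-TZVP//B3LYP-D3(BJ)/def2-SVP in the gas phase. The barrier, counted from the separated molecules, moves by 0.5 kcal/mol when enthalpy takes the place of electronic energy at B3LYP-D3(BJ)/def2-SVP in the gas phase: the two values count as about the same.

The free energy of activation is the difference in free energy between the saddle point and the starting molecules, the quantity that enters the rate constant of a step.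

Here the computed value is a 38.0 kcal/mol barrier in free energy (harmonic, 1 atm) above the separated molecules at ωB97M-V/def2-TZVP//B3LYP-D3(BJ)/def2-SVP in the gas phase. The barrier, counted from the separated molecules, rises by 14.5 kcal/mol when free energy (harmonic, 1 atm) takes the place of electronic energy at B3LYP-D3(BJ)/def2-SVP in the gas phase. Treating the low modes differently brings a 39.3 kcal/mol barrier in free energy (low modes after Grimme, 1 atm) above the separated molecules at ωB97M-V/def2-TZVP//B3LYP-D3(BJ)/def2-SVP in the gas phase. Changing the standard state gives a 36.1 kcal/mol barrier in free energy (harmonic, 1 M) above the separated molecules at ωB97M-V/def2-TZVP//B3LYP-D3(BJ)/def2-SVP in the gas phase. The barrier, counted from the separated molecules, rises by 12.6 kcal/mol when free energy (harmonic, 1 M) takes the place of electronic energy at B3LYP-D3(BJ)/def2-SVP in the gas phase. Both changes at once give a 37.4 kcal/mol barrier in free energy (low modes after Grimme, 1 M) above the separated molecules at ωB97M-V/def2-TZVP//B3LYP-D3(BJ)/def2-SVP in the gas phase.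

Now the same geometries under other functionals. The barrier in electronic energy above the separated molecules in the gas phase, always with the saddle point and the minima on both sides as optimised at B3LYP-D3(BJ)/def2-SVP, comes to 23.6 kcal/mol at B3LYP-D3(BJ)/def2-SVP, 24.6 kcal/mol at M06-2X/def2-TZVP, 19.2 kcal/mol at PBE0-D3(BJ)/def2-SVP, 27.4 kcal/mol at ωB97X-D/def2-TZVP and 23.5 kcal/mol at ωB97M-V/def2-TZVP. From B3LYP-D3(BJ)/def2-SVP to M06-2X/def2-TZVP//B3LYP-D3(BJ)/def2-SVP the barrier, counted from the separated molecules, moves by 1.0 kcal/mol: the two values count as about the same; both barriers are in electronic energy in the gas phase. From B3LYP-D3(BJ)/def2-SVP to PBE0-D3(BJ)/def2-SVP//B3LYP-D3(BJ)/def2-SVP the barrier, counted from the separated molecules, falls by 4.4 kcal/mol; both barriers are in electronic energy in the gas phase. From B3LYP-D3(BJ)/def2-SVP to ωB97X-D/def2-TZVP//B3LYP-D3(BJ)/def2-SVP the barrier, counted from the separated molecules, rises by 3.8 kcal/mol; both barriers are in electronic energy in the gas phase.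

The step leads to the product `COC(=O)[C@]12C=C[C@H](O[C@@H]1c1cc(F)cc(F)c1)O2`. The path shows a reaction energy that comes to 14.2 kcal/mol in electronic energy between the minima at the two ends of the path at ωB97M-V/def2-TZVP//B3LYP-D3(BJ)/def2-SVP in the gas phase. Its geometry level shows a reaction energy that comes to 23.9 kcal/mol in electronic energy between the minima at the two ends of the path at B3LYP-D3(BJ)/def2-SVP in the gas phase. The relaxed molecules show a reaction energy that comes to 5.7 kcal/mol in electronic energy between the separate, relaxed molecules of the two sides at ωB97M-V/def2-TZVP//B3LYP-D3(BJ)/def2-SVP in the gas phase. The blind forecast of -3.0 kcal/mol for the reaction energy in electronic energy between the separate, relaxed molecules of the two sides at ωB97M-V/def2-TZVP//B3LYP-D3(BJ)/def2-SVP in the gas phase was 8.7 kcal/mol too low.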